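`C=[CH:3][N:8](C)C.[H]/[N:5]=[CH:7]/N`

A ring of four atoms at the saddle point, C3, N5, C7 and N8, holds every bond change of the step `C=[CH:3][N:8](C)C.[H]/[N:5]=[CH:7]/N>>C=[CH:3][NH:5][CH:7](N)[N:8](C)C`. What changes in this step is this: two carbon-nitrogen bonds form, a carbon-nitrogen bond breaks and a carbon-nitrogen double bond becomes a single bond; the class of this step holds steps that start from two molecules, taken from a public data set and computed anew, that share one pattern of such changes with it. In the steps of one class the same bonds change and the same ones share an atom; the members have at most 10 non-hydrogen atoms. One molecule is an enamine. Its C3 is the inner carbon of a vinyl group, bearing a terminal methylene, one hydrogen and N8, and N8 carries two methyl groups besides C3. The other molecule is formamidine. Its C7 bears one hydrogen and an amino group and stands in a double bond to N5, which bears one hydrogen. N8-C3 breaks and N8-C7 forms, which gives N8 a new carbon neighbour. C3-N5 forms and C7-N5 drops to a single bond. The product `C=[CH:3][NH:5][CH:7](N)[N:8](C)C` is one molecule with all the atoms of both starting molecules. Its C7 is a saturated carbon bearing one hydrogen and three nitrogens: N5, N8 and the amino nitrogen. Its N5 is now a secondary amine nitrogen bearing the vinyl group, C7 and one hydrogen. In this class two molecules meet at the saddle point; its barriers here are measured from the separated molecules, at B3LYP-D3(BJ)/def2-SVP, gas phase, on that level's own geometries and harmonic frequencies. The zero-point energy is the vibrational energy left at absolute zero; the saddle point's share less the starting point's is added to the electronic barrier. For this step the calculation gives 59.2 kcal/mol in electronic energy and 60.5 kcal/mol with zero-point energy: its correction is +1.3 kcal/mol. 102 steps of the class are counted: their median correction is +1.2 kcal/mol, and four of five run from +0.1 kcal/mol to +1.9 kcal/mol; this step's correction lies inside that range. For a further step of the class: its electronic barrier plus 1.2 kcal/mol, margin 1.1 kcal/mol: enough in at least four of five counted steps. This step's own sum, 60.4 kcal/mol, misses the computed 60.5 kcal/mol by 0.1 kcal/mol: inside the margin.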